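In `CC(C)[C:3]#[N+:4][O-:2]` the carbon C3 of the nitrile oxide unit carries an isopropyl group and is bonded to N4, which in turn is bonded to the terminal oxygen O2. N4 bears the formal positive charge and O2 the formal negative charge. In `C[C:1]#[C:6]CO` the triple bond C1-C6 has a methyl group on C1 and a hydroxymethyl group on C6. The nitrile oxide presents two ends, C3 and O2, to the two carbons of the triple bond. These ends can meet those carbons in two ways, and each way closes a five-membered isoxazole ring.

Path 1 is drawn as `CC(C)[C:3]#[N+:4][O-:2].C[C:1]#[C:6]CO>>CC(C)[c:3]1[n:4][o:2][c:6](CO)[c:1]1C`. There C3-C1 forms and O2-C6 forms. The product `C[c:1]1[c:3](C(C)C)[n:4][o:2][c:6]1CO` has the methyl group on the ring carbon bonded to C3 and the hydroxymethyl group on the ring carbon bonded to O2. Path 2 is drawn as `CC(C)[C:3]#[N+:4][O-:2].C[C:1]#[C:6]CO>>CC(C)[c:3]1[n:4][o:2][c:1](C)[c:6]1CO`. There C3-C6 forms and O2-C1 forms. The product `C[c:1]1[o:2][n:4][c:3](C(C)C)[c:6]1CO` has the same two groups in exchanged places. Both products keep the isopropyl group on C3, and in both the ring oxygen O2 stays bonded to N4.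

The forecaster reasoned that three effects would point the same way. It thought that the branched isopropyl group on C3 would approach the carbon with the small methyl group more readily than the carbon with the hydroxymethyl group. The unencumbered oxygen O2 should tolerate the larger group beside it. The forecaster argued that the hydroxymethyl group would make C6 slightly more electron-poor by induction. It reasoned that the oxygen end of the dipole would prefer that carbon and that C3 would prefer the more electron-rich C1. The forecaster thought that the hydroxyl group could reach the oxygen of the dipole only with the hydroxymethyl carbon next to that oxygen. Such a contact should lower the transition state of path 1 and would be missing on path 2. The forecaster judged that no single effect would be large and that all three would reinforce one another. The forecaster expected that path 1 would have the lower barrier and that a moderate gap would separate the two barriers.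

Unless the sentence names something else, read every energy as electronic energy at ωB97M-V/def2-TZVP on geometries from B3LYP-D3(BJ)/def2-SVP in the gas phase and every barrier as measured from the separated molecules. Turning to the two barriers, the blind forecast that path 1 would have the lower barrier holds: the barrier in electronic energy above the separated molecules at ωB97M-V/def2-TZVP//B3LYP-D3(BJ)/def2-SVP in the gas phase on path 2, 15.1 kcal/mol, is higher than that on path 1, 13.7 kcal/mol. The blind forecast of 2.5 kcal/mol for the gap by which path 1 would lie below the other, both barriers taken in electronic energy above the separated molecules at ωB97M-V/def2-TZVP//B3LYP-D3(BJ)/def2-SVP in the gas phase, came out 1.1 kcal/mol too large, which counts as a hit.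

Each path runs through a transition state in which the reacting atoms form a ring of five atoms. The optimised saddle point of path 1 has C3-C1 at 2.21 Å and O2-C6 at 2.41 Å at the transition state of path 1. On path 2 the optimised structure has C3-C6 at 2.25 Å and O2-C1 at 2.33 Å at the transition state of path 2. With both saddle points in hand, path 1 is favoured over path 2, of the paths computed, and the barrier in electronic energy above the separated molecules at ωB97M-V/def2-TZVP//B3LYP-D3(BJ)/def2-SVP in the gas phase of path 2 lies 1.4 kcal/mol above that of path 1.

What sets the two saddle points apart? Progress along the forming bonds is read here from bond orders: bond orders are Wiberg bond orders in the IAO basis, at B3LYP-D3(BJ)/def2-SVP. How far along the path does each saddle point stand? The transition state is early in both paths, and the mean share of their change in bond order that the two forming bonds have made at the transition state of path 1, 20%, and that at the transition state of path 2, 19%, are about the same. And the balance between the two forming bonds? The synchronicity at the transition state of path 1, 0.82, is smaller than that at the transition state of path 2, 0.88. Now the products: the reaction energy in electronic energy between the separate, relaxed molecules of the two sides at ωB97M-V/def2-TZVP//B3LYP-D3(BJ)/def2-SVP in the gas phase on path 1, -82.3 kcal/mol, is higher than that on path 2, -84.7 kcal/mol. The geometry optimisation carries its own energies, and the barrier in electronic energy above the separated molecules at B3LYP-D3(BJ)/def2-SVP in the gas phase on path 2, 10.6 kcal/mol, is higher than that on path 1, 8.2 kcal/mol.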